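`[Cl:6][C:7][Cl:1].CC[C:2]#[CH:4]`

Two bonds have to be made, C7-C4 and C7-C2, and no bond in the drawing has to be broken: `[Cl:6][C:7][Cl:1].CC[C:2]#[CH:4]>>CC[C:2]1=[CH:4][C@:7]1([Cl:6])[Cl:1]`. As drawn, from left to right, this step is an addition of a singlet carbene to an alkyne (a cyclopropene forms).

What are the two molecules? One partner, `[Cl:6][C:7][Cl:1]`, is dichlorocarbene. Its carbon, C7, carries the two chlorine atoms Cl6 and Cl1 and nothing else: it has no hydrogen and no third group. The other partner, `[CH:4]#[C:2]CC`, is a terminal alkyne with a chain of four carbons, and its triple bond joins C2 and C4.

What sits at the atoms that react? C4 stands at the end of the chain and carries one hydrogen. C2 is the inner alkyne carbon and carries the ethyl group. The two alkyne carbons thus differ as drawn, one bearing hydrogen and the other an alkyl chain. Both new bonds start from C7, the one carbon of the carbene.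

What becomes of the bonds already present? C4-C2 is a triple bond in the alkyne and a double bond in the product. Cl6-C7 and C7-Cl1 are drawn as single bonds on both sides. No atom leaves, and both partners end up whole in one molecule.

What is new in the product? `CC[C:2]1=[CH:4][C:7]1([Cl:6])[Cl:1]` holds a three-membered ring of C2, C4 and C7. C7 now bears two ring bonds and both chlorine atoms, C4 its hydrogen, and C2 the ethyl group.

Gas phase, electronic energies, barriers from the complex of the two partners; the geometries come from B3LYP-D3(BJ)/def2-SVP. Counted from the separated molecules this step's barrier at B3LYP-D3(BJ)/def2-SVP is negative, -1.8 kcal/mol: the two first bind to a complex 5.1 kcal/mol below them, and the saddle point still lies below where they started; so the barriers here count from that complex. Keep basis-set superposition in mind: with a double-zeta basis, partners that sit close use each other's basis functions, so the complex and the saddle point both come out a few kcal/mol too low relative to the separated molecules.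

Between B3LYP-D3(BJ)/def2-SVP and ωB97M-V/def2-TZVP this step's barrier moves by +3.1 kcal/mol: from 3.3 kcal/mol to 6.4 kcal/mol. Eight of ten of the 111 steps of its class computed alike show a move between +2.4 kcal/mol and +5.5 kcal/mol, with a median of +3.5 kcal/mol: this step lies inside that span. A next step of this class computed alike: its barrier at B3LYP-D3(BJ)/def2-SVP plus the class's median, give or take 2.0 kcal/mol, is what to expect at ωB97M-V/def2-TZVP: it held in eight of ten or more of these steps. This step's own sum, 6.8 kcal/mol, misses its barrier at ωB97M-V/def2-TZVP by 0.4 kcal/mol: within the allowance; with nothing added the two barriers lie 3.1 kcal/mol apart; this step is one of the 111 steps counted.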